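Two bonds have to be made in `O=[C:9]=[CH:8]Cl.FC[CH:2]=[O:5]>>O=[C:9]1[C@@H:8](Cl)[C@H:2](CF)[O:5]1`: C8-C2 and C9-O5. C8-C9 drops to a single bond and C2-O5 drops to a single bond. Each of these pairs of atoms stays joined. One partner, `O=[C:9]=[CH:8]Cl`, is chloroketene: C9 carries the terminal oxygen by a double bond and is also double-bonded to C8, and C8 carries chlorine and one hydrogen. The other partner, `[O:5]=[CH:2]CF`, is fluoroacetaldehyde: C2 is the aldehyde carbon, double-bonded to O5, and it bears one hydrogen and the fluoromethyl group. Reading the labels across the arrow, C8 of the ketene is tied to C2 of the aldehyde, and C9 of the ketene is tied to O5 of the aldehyde. Each partner brings two adjacent atoms, so the product `O=[C:9]1[O:5][C@@H:2](CF)[C@@H:8]1Cl` is a four-membered ring, running C9, C8, C2, O5 and back to C9. In that ring C9 remains a carbonyl carbon holding the terminal oxygen, and O5 is the ring oxygen of an ester linkage, which makes the product a beta-lactone. The chlorine stays on C8 and the fluoromethyl group stays on C2, so these two substituents stand on neighbouring ring carbons. Both C8 and C2 are stereocentres as drawn. The product holds every atom of the two partners, and no hydrogen changes its place. The drawn structures give the two ends of the step and nothing of the path between them. What the calculation can add is the height of the saddle point that lies between the complex of the partners and this product. Each number in a solvent rests on single points at the gas-phase geometries, in electronic energy at B3LYP-D3(BJ)/def2-SVP, and is set against the gas phase; the barrier is counted from the complex of the two partners; up to 0.5 kcal/mol counts as about the same. For the step as drawn, the calculation gives a barrier of 20.3 kcal/mol in the gas phase. In acetonitrile the conductor-like model lowers the barrier by 2.3 kcal/mol and SMD lowers it by 3.2 kcal/mol. In toluene the conductor-like model lowers the barrier by 1.1 kcal/mol and SMD lowers it by 1.6 kcal/mol. Of the two solvents in the conductor-like model, acetonitrile gives the lower barrier, by 1.2 kcal/mol. The charges are IAO charges. The labelled atoms as drawn are C9 and C8 of the ketene and C2 and O5 of the aldehyde, and at them C8-C2 and C9-O5 form and C8-C9 and C2-O5 drop to single bonds. The labelled atoms bear about as much charge, whatever its sign, at the transition state as at the reactant end of the path. Take 100 steps computed alike whose labelled atoms bear about as much charge, signs aside, at the transition state: acetonitrile in the conductor-like model lowers the barrier in 48 of them, leaves it about the same in 35 and raises it in 17; this step is among the 48 with the lower barrier; in SMD acetonitrile lowers this step's barrier.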